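In `CN(C)C(N)[C:3](N)=[O:2].[H][H]>>CN(C)C(N)[CH:3](N)[OH:2]`, the bonds that have to be made are C3-Ha and O2-Hb, and the bond that has to be broken is Hb-Ha. By its class are meant the steps of two public data sets, computed anew, that share its pattern of bonds formed, broken and changed in order between the same elements. The organic reactant is a primary amide with an open chain of two carbons. Its carbonyl carbon, C3, has three neighbours: O2, joined to it by a double bond; the nitrogen of an unsubstituted amino group; and the second carbon of the chain. That second carbon carries one hydrogen, a further unsubstituted amino group and a dimethylamino group, whose nitrogen bears two methyl groups. O2 is bonded to C3 alone and bears no hydrogen. The other reactant is dihydrogen: two atoms, Hb and Ha, joined by a single bond. Both molecules are neutral as drawn, with no formal charge on any atom, and neither contains a ring. The atoms of dihydrogen go to different ends of the carbonyl group, and C3-O2 drops to a single bond. At the saddle point, the reacting atoms C3, O2, Hb and Ha form a ring of four atoms. New in the product are the bonds C3-Ha and O2-Hb: C3 now bears Ha, a hydroxyl group, its amino group and the second carbon of the chain, and O2 bears C3 and Hb. As drawn, C3 and the second carbon of the product each carry four different substituents, and the structure gives no configuration at either. The second carbon, with its hydrogen, amino group and dimethylamino group, is drawn unchanged on both sides of the reaction, and so is the amino group on C3. Geometries from B3LYP-D3(BJ)/def2-SVP; on them electronic energies in the gas phase, barriers from the separated molecules. This step's barrier is 72.3 kcal/mol at B3LYP/def2-SVP and 70.0 kcal/mol at B3LYP-D3(BJ)/def2-SVP: it moves by -2.3 kcal/mol. Its class, 44 steps computed alike, has a median of -2.2 kcal/mol for that change, with eight of ten from -2.7 kcal/mol to -1.7 kcal/mol: this step lies inside that span. In eight of ten or more of these steps the class's median, added to the barrier at B3LYP/def2-SVP, gave the barrier at B3LYP-D3(BJ)/def2-SVP to within 0.5 kcal/mol: on a next step of the class computed alike allow for that much. This step's own sum, 70.1 kcal/mol, misses its barrier at B3LYP-D3(BJ)/def2-SVP by 0.1 kcal/mol: within the allowance; taken as it is, the barrier at B3LYP/def2-SVP misses that at B3LYP-D3(BJ)/def2-SVP by 2.3 kcal/mol; this step is one of the 44 steps counted.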